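Start with what the structures demand in `C/[CH:3]=[CH:8]/[CH:2]=[CH:5]/Cl.COC(=O)C[CH:4]=[O:1]>>COC(=O)C[C@H:4]1[C@H:3](C)[CH:8]=[CH:2][C@H:5](Cl)[O:1]1`: C3-C4 has to form and C5-O1 has to form, two new bonds that join the two molecules. C4-O1 drops to a single bond, C3-C8 and C2-C5 each drop to a single bond, and C8-C2 rises to a double bond. The product carries a six-membered ring with one oxygen in it, a chlorine on C5, a methyl group on C3 and the ester side chain on C4. The step drawn here, read from left to right, is a hetero-Diels-Alder reaction of a diene with a heterodienophile.

A careful reader wants to know what any number here stands on. The calculation locates a saddle point between the two sides, and at that saddle point the reacting atoms form a ring of six atoms, exo. The saddle point and the minima on both sides were optimised at B3LYP-D3(BJ)/def2-SVP, and every other level named below is a single point on those geometries. So three things stay open. How high is the saddle point? What reaction energy belongs to the step? How far do these numbers differ from level to level?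

The setting, unless another is named: electronic energy, B3LYP-D3(BJ)/def2-SVP, the gas phase, with a barrier measured from the separated molecules. The height comes first: the calculation gives a 22.3 kcal/mol barrier above the separated molecules, in electronic energy at B3LYP-D3(BJ)/def2-SVP in the gas phase. For the two ends of the step there is a reaction energy of -32.0 kcal/mol between the separate, relaxed molecules of the two sides, in electronic energy at B3LYP-D3(BJ)/def2-SVP in the gas phase.

Those are the numbers of one level, and each belongs to that level alone. What does M06-2X/6-311+G(d,p) assign to the same saddle point? Its single point yields a 26.1 kcal/mol barrier above the separated molecules, in electronic energy at M06-2X/6-311+G(d,p)//B3LYP-D3(BJ)/def2-SVP in the gas phase. The two ends stand at a reaction energy of -34.1 kcal/mol between the separate, relaxed molecules of the two sides, in electronic energy at M06-2X/6-311+G(d,p)//B3LYP-D3(BJ)/def2-SVP in the gas phase. Set against B3LYP-D3(BJ)/def2-SVP, M06-2X/6-311+G(d,p)//B3LYP-D3(BJ)/def2-SVP raises the barrier, counted from the separated molecules, by 3.8 kcal/mol; both barriers are in electronic energy in the gas phase.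

Next in line is PBE0-D3(BJ)/def2-TZVP, and the same two questions go to it. For the height, the calculation arrives at a 22.8 kcal/mol barrier above the separated molecules, in electronic energy at PBE0-D3(BJ)/def2-TZVP//B3LYP-D3(BJ)/def2-SVP in the gas phase. For the two ends there is a reaction energy of -32.8 kcal/mol between the separate, relaxed molecules of the two sides, in electronic energy at PBE0-D3(BJ)/def2-TZVP//B3LYP-D3(BJ)/def2-SVP in the gas phase. Set against B3LYP-D3(BJ)/def2-SVP, PBE0-D3(BJ)/def2-TZVP//B3LYP-D3(BJ)/def2-SVP moves the barrier, counted from the separated molecules, by 0.5 kcal/mol: the two values count as about the same; both barriers are in electronic energy in the gas phase.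

Two levels remain, and they share one name for the method and differ in basis set. What does ωB97X-D/6-311+G(d,p) report? Its single point yields a 27.4 kcal/mol barrier above the separated molecules, in electronic energy at ωB97X-D/6-311+G(d,p)//B3LYP-D3(BJ)/def2-SVP in the gas phase. The two ends stand at a reaction energy of -31.8 kcal/mol between the separate, relaxed molecules of the two sides, in electronic energy at ωB97X-D/6-311+G(d,p)//B3LYP-D3(BJ)/def2-SVP in the gas phase. Set against B3LYP-D3(BJ)/def2-SVP, ωB97X-D/6-311+G(d,p)//B3LYP-D3(BJ)/def2-SVP raises the barrier, counted from the separated molecules, by 5.1 kcal/mol; both barriers are in electronic energy in the gas phase.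

And with the other basis set, ωB97X-D/def2-TZVP? The height comes out as a 29.0 kcal/mol barrier above the separated molecules, in electronic energy at ωB97X-D/def2-TZVP//B3LYP-D3(BJ)/def2-SVP in the gas phase. For the two ends there is a reaction energy of -29.2 kcal/mol between the separate, relaxed molecules of the two sides, in electronic energy at ωB97X-D/def2-TZVP//B3LYP-D3(BJ)/def2-SVP in the gas phase. Set against B3LYP-D3(BJ)/def2-SVP, ωB97X-D/def2-TZVP//B3LYP-D3(BJ)/def2-SVP raises the barrier, counted from the separated molecules, by 6.7 kcal/mol; both barriers are in electronic energy in the gas phase.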